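Reading `[O-]c1c(-c2cccnc2)cc2ccccc2c1[S@+:8](c1ccccc1Cl)[O-:6].[CH3:4][Br:1]>>[O-]c1c(-c2cccnc2)cc2ccccc2c1[S@+:8](c1ccccc1Cl)[O:6][CH3:4].[Br-:1]` as drawn: O6 sits on S8 and bears a formal negative charge, while S8 bears a formal positive charge, a naphthalene ring and a phenyl ring with chlorine on the carbon beside the one bonded to S8. On the naphthalene ring, the carbon beside the one bonded to S8 carries a second negatively charged oxygen, and the next carbon along carries a pyridine ring. C4 carries three hydrogens and Br1. O6-C4 forms and C4-Br1 breaks, giving bromide, and the product has the methyl group on O6.

The drawing shows a halide displacement at carbon by an anion.

Open points for my notes: how high is the barrier of this step? How does that height depend on the kind of energy quoted? And from which zero is it counted?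

For the bookkeeping, the zero is the separated molecules, in gas-phase electronic energy, unless said otherwise. A neural network potential named OrbMol v2 yielded the coordinates and energies.

Begin with the bare electronic energy. This step has an 11.7 kcal/mol barrier in electronic energy above the separate molecules. One starting conformer lies behind the barrier.

The next kind of energy to note is free energy. Its low modes are treated after Grimme: each vibration's entropy lies between that of a harmonic oscillator and that of a free rotor, closer to the rotor the softer the vibration, while zero-point energy and enthalpy stay harmonic. In free energy (Grimme's treatment of low modes, 298 K, 1 atm), the barrier from the separated molecules lies 12.1 kcal/mol above its value in electronic energy. The step then carries a 23.8 kcal/mol barrier in free energy above the isolated molecules.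

Now the zero. From where is the barrier counted? Two partners offer two choices: the molecules apart, or the pair they form. The electronic barrier is 10.9 kcal/mol higher from the partners' complex than from the separated molecules. Electronic energy on that second zero gives a 22.6 kcal/mol barrier in electronic energy above the complex of both partners. Free energy for the same saddle point gives a 23.2 kcal/mol barrier in free energy above the complex of the two partners. The potential approximates ωB97M-V in def2-TZVPD.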